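For the step `CCC(=O)c1ccc([C:6]#[N+:1][S-:2])cc1.Br[C:5]#[CH:4]>>CCC(=O)c1ccc(-[c:6]2[n:1][s:2][cH:4][c:5]2Br)cc1`, which bonds change, and how high is the barrier?

C6-C5 and S2-C4 have to be made, and no bond has to be broken outright. C6-N1 and C5-C4 are triple bonds in the reactants and ring bonds in the product. The nitrile sulfide `CCC(=O)c1ccc([C:6]#[N+:1][S-:2])cc1` supplies a chain of three atoms: C6, N1 and S2. C6 carries a benzene ring, N1 bears a formal positive charge and S2 a formal negative charge. Opposite C6 on that benzene ring stands the propanoyl group, and its ketone carbonyl is drawn the same on both sides of the reaction. Bromoacetylene `[CH:4]#[C:5]Br` supplies two atoms: C5, which bears the bromine, and C4, which bears the hydrogen. Three atoms and two atoms can close a ring, so each end of the chain has to meet one carbon of the triple bond. The drawn pairing is specific: C6 joins C5, the carbon with the bromine, and S2 joins C4, the carbon with the hydrogen.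

In the reactant C6 has two neighbours, a benzene ring carbon and N1; in the product it has three, with C5 added. S2 has one neighbour in the reactant, N1, and two in the product, with C4 added. The product `CCC(=O)c1ccc(-[c:6]2[n:1][s:2][cH:4][c:5]2Br)cc1` is an isothiazole, with a five-membered ring of three carbons, one nitrogen and one sulfur. Going round it from C6, one meets N1, S2, C4 and C5, and C5 is bonded back to C6. The bromine stays on C5, next to the carbon that carries the benzene ring, and the hydrogen stays on C4, next to the sulfur. The nitrogen-sulfur bond of the chain is kept as a ring bond. The formal charges on N1 and S2 are gone in the product as drawn, and every atom of the two reactants is found in it, so the step is an addition.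

Each number in a solvent rests on single points at the gas-phase geometries, in electronic energy at B3LYP-D3(BJ)/def2-SVP, and is set against the gas phase; the barrier is counted from the complex of the two partners; up to 0.5 kcal/mol counts as about the same.

The calculation finds a barrier of 15.5 kcal/mol in the gas phase.

Acetonitrile raises the barrier by 0.7 kcal/mol in the conductor-like model and raises it by 0.1 kcal/mol in SMD: the second counts as about the same as in the gas phase.

Toluene raises the barrier by 0.3 kcal/mol in the conductor-like model and leaves it unchanged to the tenth of a kcal/mol in SMD: both count as about the same as in the gas phase.

In the conductor-like model the barrier comes out about the same in acetonitrile and in toluene: 0.4 kcal/mol apart.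

Charges are IAO charges.

The labelled atoms are C6, N1 and S2 of the nitrile sulfide and C5 and C4 of bromoacetylene; at them C6-C5 and S2-C4 form, and C6-N1 and C5-C4 pass from triple bonds as drawn to ring bonds.

At the transition state the labelled atoms bear about as much charge, signs aside, as at the reactant end of the path.

Of every 100 steps computed alike whose labelled atoms bear about as much charge, signs aside, at the transition state, acetonitrile in the conductor-like model lowers the barrier in 46, leaves it about the same in 36 and raises it in 18: this step is one of the 18 with the higher barrier; in SMD acetonitrile leaves this step's barrier about the same.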